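A: The forecaster thought of carbon dioxide leaving a five-membered ring on seeing `C[Si](C)(C)c1ccc(-[c:3]2[n:9][s:4][c:2](=O)[o:6]2)s1>>C[Si](C)(C)c1ccc([C:3]#[N+:9][S-:4])s1.O=[C:2]=[O:6]`.

B: The step drawn here, read from left to right, is a loss of carbon dioxide from a 1,3,4-oxathiazol-2-one to a nitrile sulfide. Which atoms make up that ring?

A: Five atoms, read straight off the drawing: C3, N9, S4, C2 and O6. C2 carries the carbonyl oxygen, and C3 carries a thienyl ring that bears a trimethylsilyl group.

B: What has to go?

A: Two bonds break, C3-O6 and S4-C2. O6 stays on C2 and leaves with it as carbon dioxide. N9 and S4 stay on C3, at the end of the new chain.

B: How did the forecaster think about the height of the climb?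

A: It reasoned that carbon dioxide would be a very stable fragment to release. It also reasoned that the nitrile sulfide would be a high-energy partner that should demand reorganization. The thienyl ring was expected to stabilize the transition state somewhat through conjugation with the developing nitrile. The forecaster weighed those pulls and named a figure for the barrier.

B: And the two breaking bonds?

A: The forecaster thought that S4-C2 would be the weaker of the pair. It expected that bond to lengthen further, since sulfur is large and should loosen easily as C2 heads toward linearity. C3-O6 was expected to stretch as well and to keep some of its bonding. The forecaster gave each bond a length on those lines.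

B: What look did it give the transition state?

A: The forecaster judged that both bonds would be stretched a long way from their starting values, with the fragments still unseparated. It concluded that the transition state should be central.

B: Now the calculation, one bond at a time. What happens on the oxygen side?

A: The path sets out from a C3-O6 distance of 1.37 Å at the reactant end of the path and arrives at a C3-O6 distance of 2.04 Å at the transition state. The forecast of 1.95 Å for C3-O6 was 0.09 Å too short, which counts as a hit.

B: And on the sulfur side?

A: The optimised structures have an S4-C2 distance of 1.79 Å at the reactant end of the path and an S4-C2 distance of 2.19 Å at the transition state. The forecast of 2.30 Å for S4-C2 was 0.11 Å too long, which counts as a hit. But the guess that S4-C2 would lengthen further does not hold: C3-O6 stretches more from its starting length.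

B: Then the energies. What is the balance between the two sides?

A: The level is ωB97X-D/def2-SVP//B3LYP-D3(BJ)/def2-SVP in the gas phase and the energies are given in free energy (harmonic, 1 M), unless something else is named; a barrier is counted from the reactant at its lowest located minimum. The balance comes out as a 5.8 kcal/mol reaction energy in free energy (harmonic, 1 M) between the separate, relaxed molecules of the two sides at ωB97X-D/def2-SVP//B3LYP-D3(BJ)/def2-SVP in the gas phase.

B: What does a surrounding medium do to the climb?

A: Going from the gas phase to the SMD (solvation model based on density) continuum model of acetonitrile at B3LYP-D3(BJ)/def2-SVP, in electronic energy, moves the barrier, counted from the reactant at its lowest located minimum, by 1.0 kcal/mol, which counts as about the same. Likewise, going from the gas phase to the SMD (solvation model based on density) continuum model of toluene at B3LYP-D3(BJ)/def2-SVP, in electronic energy, moves the barrier, counted from the reactant at its lowest located minimum, by 0.8 kcal/mol, which counts as about the same.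

B: How high is the climb itself?

A: Keeping the structures of the saddle point and of the minima on both sides as B3LYP-D3(BJ)/def2-SVP gave them, the barrier in free energy (harmonic, 1 M) above the reactant at its lowest located minimum in the gas phase is 29.7 kcal/mol at B3LYP-D3(BJ)/def2-SVP, 30.5 kcal/mol at B3LYP/6-31G(d), 34.3 kcal/mol at M06-2X/6-311+G(d,p), 34.3 kcal/mol at ωB97X-D/6-311+G(d,p) and 36.8 kcal/mol at ωB97X-D/def2-SVP. The blind forecast of 31.0 kcal/mol for the barrier in free energy (harmonic, 1 M) above the reactant at its lowest located minimum at ωB97X-D/def2-SVP//B3LYP-D3(BJ)/def2-SVP in the gas phase was 5.8 kcal/mol too low.

B: What do the atoms look like at the top?

A: By bond order is meant the Wiberg bond order in the IAO basis, by charge the IAO charge, at B3LYP-D3(BJ)/def2-SVP. The structure there has C3-O6 with a bond order of 0.27 at the transition state and S4-C2 with a bond order of 0.53. Alongside them stand C3-N9 with a bond order of 2.19 and C2-O6 with a bond order of 1.54.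

B: What about the charges on the ends of the breaking bonds?

A: The path opens with S4 with a charge of 0.35 e at the reactant end of the path and O6 with a charge of -0.30 e. The same atoms then stand as S4 with a charge of 0.11 e at the transition state and O6 with a charge of -0.43 e.

B: How far have the two bonds come?

A: C3-O6 has covered 74% of the way to its product bond order, and S4-C2 has covered 49% of the way to its product bond order. On average the two breaking bonds stand at 61% of their change in bond order. Along the path C3-O6 changes before S4-C2, and the path runs in one stage. The blind forecast that the transition state would be central does not hold: the transition state is late.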